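`c1cc([C:5]2=[CH:7][C:1](=[O:4])[C:8](=[O:9])[O:3]2)co1>>c1cc([C:5]([CH:7]=[C:1]=[O:4])=[O:3])co1.[C-:8]#[O+:9]`

`FC(F)[C:5]1=[CH:7][C:1](=[O:4])[C:8](=[O:9])[O:3]1>>FC(F)[C:5]([CH:7]=[C:1]=[O:4])=[O:3].[C-:8]#[O+:9]`

The pair shown is made of two reactions of a single class: from left to right as drawn, a loss of carbon monoxide from a furan-2,3-dione to an alpha-oxoketene each time.

The 3-furyl member and the difluoromethyl member share one reacting frame. The left-hand side of each holds a single molecule, a five-membered ring of one oxygen and four carbons, with carbonyl groups on two adjacent ring carbons. In that ring O3 is joined to C5 and C8, C5 to C7 by a double bond, C7 to C1, and C1 to C8; C1 bears O4 and C8 bears O9, each by a double bond. The right-hand side of each holds two molecules: carbon monoxide, made of C8 and O9, and an open-chain alpha-oxoketene, with O3 as the ketone oxygen on C5 and C7 linking C5 to the ketene carbon C1, which holds O4.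

In both reactions O3-C8 and C8-C1 break, so the ring is open and C8 is bonded to O9 alone. O3-C5 rises to a double bond, C1-C7 rises to a double bond, and C7-C5 drops to a single bond. C8-O9, double on the left-hand side, is triple on the right-hand side.

The one group that differs is the substituent on C5: a 3-furyl group in the 3-furyl member, a difluoromethyl group in the difluoromethyl member. On both sides of each reaction the group stands on C5 itself, one of the atoms whose bonds change.

Structures are not part of the comparison: reactants and products are the gas-phase ones in both media; both reaction energies are defined alike: the difference between the separate, relaxed molecules of the two sides, with the left-hand side subtracted; the reaction energies compared are electronic ones, from the single level B3LYP-D3(BJ)/def2-SVP; lower means more negative or less positive, and a lower member is named only where the two differ by more than 1.0 kcal/mol. For the reaction energy in the gas phase the calculation returns 22.8 kcal/mol for the 3-furyl member and 16.5 kcal/mol for the difluoromethyl member; the difluoromethyl member's reaction energy is the lower of the two, by 6.3 kcal/mol. Taken in a conductor-like polarizable continuum model of acetonitrile, the reaction energy is 24.2 kcal/mol in the 3-furyl member's case and 18.0 kcal/mol in the difluoromethyl member's: a difference of 6.2 kcal/mol, and the difluoromethyl member lies lower. The difference, the difluoromethyl member's reaction energy less the 3-furyl member's, is what a formal exchange would cost or give: the difluoromethyl member's reaction forwards together with the 3-furyl member's backwards. The 3-furyl member's reaction energy shifts by +1.4 kcal/mol between the gas phase and the conductor-like model of acetonitrile; the difluoromethyl member's shifts by +1.5 kcal/mol; the difference reads -6.3 kcal/mol in the gas phase and -6.2 kcal/mol in the conductor-like model of acetonitrile and so changes by 0.1 kcal/mol. The count for this class covers 341 pairs built from 235 reactions: one reaction energy shifts by 1.7 kcal/mol and a pair's difference by 0.4 kcal/mol (median sizes); in eight pairs out of ten the difference changes by 1.0 kcal/mol at most; a lower member is named in the gas phase in 196 pairs; in the conductor-like model of acetonitrile that member stays lower in 185, gives way in 1, and the call is too close in 10; this pair is part of that count. In the case of one more pair from this class, the difference in the gas phase is kept as the estimate in the conductor-like model of acetonitrile, with 1.0 kcal/mol either way covering eight cases out of ten; the lower member stays the lower in 185 of 196 pairs that can be ranked; one reaction energy alone shifts by 1.7 kcal/mol in the median, at least double the 0.4 kcal/mol of a difference; the counts compare one setting with the other and give no verdict on the continuum model. Carried over unchanged, this pair's difference would be off by 0.1 kcal/mol, within the 1.0 kcal/mol allowed; in the gas phase as in the conductor-like model of acetonitrile, the lower reaction energy belongs to the difluoromethyl member.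

How often such an estimate holds was counted on some computed cases of the class; for further cases it may hold less often.

B3LYP-D3(BJ)/def2-SVP puts the gas-phase reaction energies too high: on the same geometries ωB97M-V/def2-TZVP gives +14.6 kcal/mol for the 3-furyl member and +9.9 kcal/mol for the difluoromethyl member.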